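`c1c(c(OC)ccc1-c1cc2[c:7](nc1)[c:2]([NH:8][C:5]([CH:1]1[CH2:6]CCCCC1)=[O:3])sn2)OC`

Around the moving part we find a carbonyl at C5, with O3 on it and a seven-membered ring joined through C5-C1, and an amide nitrogen, N8, carrying H8 and the fused ring through C2-N8. The ring sulfur is bonded to C2, and C7, the neighbour of C2, is bonded to the pyridine nitrogen. Here is the whole molecule: `c1c(c(OC)ccc1-c1cc2[c:7](nc1)[c:2]([NH:8][C:5]([CH:1]1[CH2:6]CCCCC1)=[O:3])sn2)OC`

Our moving part is C5-N8. The step is a turn around the carbon-nitrogen bond in an N-aryl amide. Out on the pyridine ring hangs a phenyl ring with its methoxy groups. A neural network potential named OrbMol v2 gave energies and structures. Before we open the calculation, let us retell the forecast.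

The forecaster saw the drawing, the kind of step and a note on the starting form, and no number, and judged the start unusually well stabilised: the fused ring could lie flat with the amide, bringing O3 toward the ring sulfur in an attractive contact, while H8 pointed at the pyridine nitrogen next to C7 in a weak hydrogen bond. The end form, with H8 beside O3 and the fused ring pushed toward the bulky seven-membered ring, looked twisted to the forecaster, and it gave up both contacts and the favourable dipole alignment, which put its cost well above what an ordinary anilide pays. For the barrier, the thinking began with breaking the overlap between the nitrogen lone pair and the carbonyl, and the electron-poor ring competing for that lone pair seemed to weaken the partial double bond and cheapen the climb. Against that, the forecaster reasoned that the saddle also forfeited the contacts of the start, which pushed the barrier up, while strain from the bulky ring in the start offset this a little. At the saddle the forecaster pictured the nitrogen pyramidalising and the axis losing its double-bond character and stretching.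

Gas-phase electronic energy is meant, counted from the first minimum. On the board we now write a barrier of 20.0 kcal/mol. The barrier belongs to one initial conformer. Counted from the start, the final form is 8.0 kcal/mol higher. That end form sits behind a return barrier of 12.0 kcal/mol.

Where do the groups on nitrogen go? C2 and H8 trade places: C2 is on the side of O3 in the first minimum, H8 in the second minimum. The torsion O3-C5-N8-H8 passes from about 180° in the first minimum to 70° at the transition state and to about 5° in the second minimum, and in the first minimum the dihedral angle O3-C5-N8-C2 is about 0°, at the saddle point -65°, in the second minimum about -170°. At the transition state C2 and H8 straddle the carbonyl plane and lean toward O3.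

Now we follow the axis itself. C5-N8 passes from 1.37 Å in the first minimum to 1.46 Å in the transition structure and to 1.39 Å in the second minimum. The sum of the three bond angles at N8 moves from 360° through about 345° at the saddle point to 360°. Only one of the two paths over the top was calculated. In the first minimum the twist about C2-N8 (zero when flat) is about 0°, at the transition state about 25°, in the second minimum about 0°. So the forecaster's guess of a twisted end form did not hold.

Next we walk out past the carbonyl carbon. The group joined through C5-C1 turns as well: the dihedral angle N8-C5-C1-C6 moves from about 155° through 175° at the transition state to about -160°. C5-C1 is 1.52 Å in the first minimum, 1.51 Å at the saddle point and 1.51 Å in the second minimum. OrbMol v2 approximates ωB97M-V with def2-TZVPD.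

Now we hold the forecast up against these figures. The forecast of 17.0 kcal/mol for the barrier lay 3.0 kcal/mol too low. The guess for the end minus the start, 5.5 kcal/mol, lay 2.5 kcal/mol too low. The guess of 1.44 Å for the axis at the transition state turned out 0.02 Å too short.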